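`C[C:7]1=[C:9](c2c(F)c(F)c(F)c(F)c2F)[CH2:11][CH:10]=[CH:5][CH2:8]1`

Notes to self on this one. C11 and C8 are the two saturated ring carbons, with H11 on C11 and H8 on C8. C11 is bonded to C9, which carries the pentafluorophenyl ring. C8 is bonded to C7, which carries the methyl group. C7-C9 is one ring double bond, and C5-C10 is the other, with C10 attached to C11 and C5 attached to C8. The ring has six atoms.

The reaction as drawn: `C[C:7]1=[C:9](c2c(F)c(F)c(F)c(F)c2F)[CH2:11][CH:10]=[CH:5][CH2:8]1>>C[c:7]1[c:9](-c2c(F)c(F)c(F)c(F)c2F)[cH:11][cH:10][cH:5][cH:8]1.[H][H]`.

The step drawn here, read from left to right, is a loss of dihydrogen from a cyclohexa-1,4-diene to an arene.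

H11-H8 forms, and H11-C11 and C8-H8 break.

Before any numbers, the forecaster's line of thought. The forecaster pictured the two carbon-hydrogen bonds breaking in one motion with the new bond forming. It reasoned that both would have to be stretched before the new bond paid back energy. The forecaster thought the forming arene ring would keep the barrier under the cost of two independent cleavages. The forecaster assumed the transition state would carry little charge. It reasoned that the methyl and pentafluorophenyl groups would matter only slightly since neither stood on a carbon whose bonds change. For the overall energy, the forecaster reasoned that forming the arene ring would favour the products. It thought one new bond in place of two carbon-hydrogen bonds would nearly cancel that gain. It expected the balance to end on the downhill side.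

For everything below, the level is ωB97M-V/def2-TZVP//B3LYP-D3(BJ)/def2-SVP in the gas phase and the energies are given in electronic energy, unless something else is named; a barrier is counted from the reactant at its lowest located minimum.

The calculation gives a barrier of 50.1 kcal/mol in electronic energy above the reactant at its lowest located minimum at ωB97M-V/def2-TZVP//B3LYP-D3(BJ)/def2-SVP in the gas phase.

The blind forecast of 46.0 kcal/mol for the barrier in electronic energy above the reactant at its lowest located minimum at ωB97M-V/def2-TZVP//B3LYP-D3(BJ)/def2-SVP in the gas phase was 4.1 kcal/mol too low.

Now I walk the same saddle point through the kinds of energy. With zero-point energy included, it stands at a barrier of 45.6 kcal/mol in electronic energy with zero-point energy above the reactant at its lowest located minimum at ωB97M-V/def2-TZVP//B3LYP-D3(BJ)/def2-SVP in the gas phase. Enthalpy comes next, with a barrier of 45.1 kcal/mol in enthalpy above the reactant at its lowest located minimum at ωB97M-V/def2-TZVP//B3LYP-D3(BJ)/def2-SVP in the gas phase. The harmonic treatment brings a barrier of 46.3 kcal/mol in free energy (harmonic, 1 atm) above the reactant at its lowest located minimum at ωB97M-V/def2-TZVP//B3LYP-D3(BJ)/def2-SVP in the gas phase. Treating the low modes after Grimme brings a barrier of 46.1 kcal/mol in free energy (low modes after Grimme, 1 atm) above the reactant at its lowest located minimum at ωB97M-V/def2-TZVP//B3LYP-D3(BJ)/def2-SVP in the gas phase.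

The standard state of a free energy fixes the reference condition of each species: a set molarity for dissolved species, where a gas is referred to a set pressure.

On that molar footing, the harmonic treatment has a barrier of 46.3 kcal/mol in free energy (harmonic, 1 M) above the reactant at its lowest located minimum at ωB97M-V/def2-TZVP//B3LYP-D3(BJ)/def2-SVP in the gas phase. The Grimme treatment has a barrier of 46.1 kcal/mol in free energy (low modes after Grimme, 1 M) above the reactant at its lowest located minimum at ωB97M-V/def2-TZVP//B3LYP-D3(BJ)/def2-SVP in the gas phase.

That leaves where the step leads.

The path carries a -1.8 kcal/mol reaction energy in electronic energy between the minima at the two ends of the path at B3LYP-D3(BJ)/def2-SVP in the gas phase.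

The calculation has a 1.5 kcal/mol reaction energy in electronic energy between the minima at the two ends of the path at ωB97M-V/def2-TZVP//B3LYP-D3(BJ)/def2-SVP in the gas phase.

The step shows a 2.6 kcal/mol reaction energy in electronic energy between the separate, relaxed molecules of the two sides at ωB97M-V/def2-TZVP//B3LYP-D3(BJ)/def2-SVP in the gas phase.

The blind forecast of -2.0 kcal/mol for the reaction energy in electronic energy between the separate, relaxed molecules of the two sides at ωB97M-V/def2-TZVP//B3LYP-D3(BJ)/def2-SVP in the gas phase was 4.6 kcal/mol too low.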